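The path starts from two separate molecules, `C[N-][N+]#CC(F)(F)F` and `C#CC1OCCO1`. With labels on the reacting atoms, the step as drawn is `C[N-:3][N+:7]#[C:8]C(F)(F)F.C1COC([C:6]#[CH:1])O1>>C[n:3]1[n:7][c:8](C(F)(F)F)[c:6](C2OCCO2)[cH:1]1`. The step drawn here, read from left to right, is a 1,3-dipolar cycloaddition of a nitrile imine to an alkyne.

In the nitrile imine, N3 bears the methyl group and a formal negative charge, and it is bonded to N7, which bears a formal positive charge. N7 is joined by a triple bond to C8, and C8 bears the trifluoromethyl group. In the alkyne, C1 carries the hydrogen atom and is joined by a triple bond to C6, and C6 carries a five-membered ring with two oxygen atoms. Two bonds form as drawn. C8-C6 joins the carbon with the trifluoromethyl group to the carbon with the oxygen ring, and N3-C1 joins the methylated nitrogen to the terminal alkyne carbon. The chain N3, N7, C8 thus supplies three ring atoms and the alkyne supplies two, and these five atoms make up the five-membered ring of the drawn product. In that ring the methyl group stands on N3, the trifluoromethyl group on C8, the oxygen ring on C6 and the hydrogen atom on C1. Every atom of both molecules appears in the drawn product.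

Unless something else is named, an energy here is an electronic energy at B3LYP-D3(BJ)/def2-SVP in the gas phase and a barrier is counted from the complex of the two partners. By bond order is meant the Wiberg bond order in the IAO basis, by charge the IAO charge.

Where does the transition state lie along this path? 22% of the stretch of the path in which the bonds change lies before the transition state. Judged by how far the bond changes have come at the transition state, 15% on average (under 40% early, over 60% late), the transition state is early; the per cent of the stretch says where it lies on the way, which is another measure.

The atoms to look at there are C8 with C6, and N3 with C1. At 22% of the stretch of the path in which the bonds change, the electronic energy at B3LYP-D3(BJ)/def2-SVP in the gas phase is 7.9 kcal/mol above the complex of the two partners, with C8-C6 at 2.37 Å (bond order 0.21), N3-C1 at 2.40 Å (0.19).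

How high is the barrier at this transition state? The climb comes out as a 7.9 kcal/mol barrier at B3LYP-D3(BJ)/def2-SVP in the gas phase, in electronic energy, above the complex of the two partners, set beside a 9.9 kcal/mol barrier at ωB97M-V/def2-TZVP//B3LYP-D3(BJ)/def2-SVP in the gas phase, in electronic energy, above the complex of the two partners.

The path runs in one stage.

Where do C8-C6 and N3-C1 stand close to the end of the stretch in which the bonds change? At 98% of the stretch of the path in which the bonds change, the electronic energy at B3LYP-D3(BJ)/def2-SVP in the gas phase is 87.3 kcal/mol below the complex of the two partners, with C8-C6 at 1.49 Å (bond order 1.22), N3-C1 at 1.41 Å (1.20). At 98% of that stretch the path is not yet at its end: the energy there lies 26.4 kcal/mol above the minimum at the product end of the path. The calculation finds a -113.7 kcal/mol reaction energy at B3LYP-D3(BJ)/def2-SVP in the gas phase, in electronic energy, between the minima at the two ends of the path.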